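Bonds have to be made and broken in `C[Se@:1](=[O:8])[CH2:3][CH2:9]C1CCC1>>C[Se:1][OH:8].C1CC([CH:9]=[CH2:3])C1`. H9-O8 forms. H9-C9 breaks. C3-Se1 breaks. C9-C3 rises to a double bond. As drawn, from left to right, this step is a selenoxide syn elimination.

The reactant, `C[Se@:1](=[O:8])[CH2:3][CH2:9]C1CCC1`, is a neutral selenoxide, drawn with a defined configuration at Se1. Three groups stand on Se1: a methyl group, the oxygen O8 and the methylene carbon C3. From C3 the chain runs on to C9, a second methylene carbon, and H9 is one of the two hydrogens on C9. C9 also bears a cyclobutyl group. The cyclobutane ring has four carbon atoms, and none of its bonds stands among those that change. The methyl group on Se1 likewise stays attached throughout. Read along the drawn bonds, the reacting atoms make an unbranched chain: O8, Se1, C3, C9, H9. O8 and H9 are the two ends of that chain, and the new H9-O8 bond joins them.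

One molecule becomes two. The selenium fragment leaves as `C[Se:1][OH:8]`, methylselenenic acid, in which Se1 bears the methyl group and O8, and O8 now bears the former H9. Se1 and O8 remain joined, drawn double on the left of the arrow and single on the right, and the configuration mark at Se1 is gone. The carbon fragment leaves as `[CH2:3]=[CH:9]C1CCC1`, vinylcyclobutane, whose new double bond is C9-C3, with C3 now a terminal methylene carbon and C9 bearing the cyclobutyl group and one hydrogen.

Electronic energies in the gas phase, barriers from the reactant at its lowest located minimum; both levels on geometries from B3LYP-D3(BJ)/def2-SVP. This step's barrier reads 19.1 kcal/mol at B3LYP-D3(BJ)/def2-SVP and 26.9 kcal/mol at ωB97M-V/def2-TZVP, a move by +7.8 kcal/mol. The class's own record, 35 steps computed alike: a median move of +7.7 kcal/mol, eight of ten from +6.2 kcal/mol to +8.5 kcal/mol: this step lies inside that span. A next step of this class computed alike: its barrier at B3LYP-D3(BJ)/def2-SVP plus the class's median, give or take 1.5 kcal/mol, is what to expect at ωB97M-V/def2-TZVP: it held in eight of ten or more of these steps. This step's own sum, 26.8 kcal/mol, misses its barrier at ωB97M-V/def2-TZVP by 0.1 kcal/mol: within the allowance; without the median added the miss is 7.8 kcal/mol; this step is one of the 35 steps counted.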